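`C[C:10](C)=[CH:7]F.CC(C)[C:1](=[O:6])[O:9][OH:3]`

Let us start with what stands on the board. C10 carries two methyl groups, C7 carries a fluorine and one hydrogen, and a double bond joins the two carbons. In the other partner, C1 bears an isopropyl group, the carbonyl oxygen O6 and the peroxide oxygen O9. O9 is joined to O3, and O3 carries H3. We write the step out in full: `C[C:10](C)=[CH:7]F.CC(C)[C:1](=[O:6])[O:9][OH:3]>>C[C:10]1(C)[C@@H:7](F)[O:3]1.CC(C)[C:1]([OH:6])=[O:9]`. As drawn, from left to right, this step is an epoxidation of an alkene by a peracid (the Prilezhaev reaction).

Now we read the changes off the drawing. Three bonds form: C10-O3, C7-O3 and H3-O6. Two break: O3-H3 and O3-O9. The product `CC1(C)O[C@@H]1F` has a three-membered ring. One convention for the bonds: by bond order is meant the Wiberg bond order in the IAO basis.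

What would we guess from the structures alone? The forecaster reasoned that the two methyl groups would raise the electron density of the double bond and favor attack. The fluorine should withdraw density and lower the nucleophilicity of the alkene. Those two effects should partly cancel. The forecaster judged the peracid to be electrophilic but not strongly activated, and it expected a barrier from that balance. The forecaster expected the carbon-oxygen bonds to begin forming as O3-O9 stretches. H3 should stay on O3 until the epoxide is nearly complete. The forecaster inferred that C7-O3 would change before O3-H3. The forecaster expected a central transition state because the carbon bonds should be partway formed there and the proton transfer should still lie ahead. It pictured a path in two stages with an epoxide-forming stage and a later proton shift.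

To walk the path we need energies: unless something else is named, an energy here is an electronic energy at B3LYP-D3(BJ)/def2-SVP in the gas phase and a barrier is counted from the complex of the two partners. Our eye goes to O3 and its distances to C10 and C7. 1% into the stretch of the path in which the bonds change, the electronic energy at B3LYP-D3(BJ)/def2-SVP in the gas phase stands at 7.9 kcal/mol above the complex of the two partners; C10-O3 is 2.50 Å long (bond order 0.04), C7-O3 is 2.39 Å long (0.05), H3-O6 is 1.72 Å long (0.10), O3-H3 is 0.99 Å long (0.75), O3-O9 is 1.49 Å long (0.90).

Where does the transition state lie? The transition state is reached at 38% of the stretch of the path in which the bonds change. The blind forecast that the transition state would be central does not hold: judged by how far the bond changes have come at the transition state, 27% on average (under 40% early, over 60% late), the transition state is early; the per cent of the stretch says where it lies on the way, which is another measure.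

How high is that saddle? The calculation gives a barrier that comes to 27.2 kcal/mol above the complex of the two partners, in electronic energy at ωB97M-V/def2-TZVP//B3LYP-D3(BJ)/def2-SVP in the gas phase. For the profile we are walking, we have a barrier that comes to 16.9 kcal/mol above the complex of the two partners, in electronic energy at B3LYP-D3(BJ)/def2-SVP in the gas phase. The blind forecast of 14.0 kcal/mol for the barrier in electronic energy above the complex of the two partners at B3LYP-D3(BJ)/def2-SVP in the gas phase was 2.9 kcal/mol too low.

Do the bonds change together or one after the other? The blind forecast that the path would run in two stages does not hold: along the path the bonds change in one stage. As for the sequence of C7-O3 and O3-H3, the forecast that C7-O3 would change before O3-H3 along the path holds: along the path C7-O3 changes before O3-H3. The two bonds to H3 come next: along the path H3-O6 and O3-H3 change together.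

We go back to O3-O9 and the two bonds from O3 to carbon. 50% into the stretch of the path in which the bonds change, the electronic energy at B3LYP-D3(BJ)/def2-SVP in the gas phase stands at 15.7 kcal/mol above the complex of the two partners; C10-O3 is 2.06 Å long (bond order 0.34), C7-O3 is 1.89 Å long (0.44), H3-O6 is 1.58 Å long (0.19), O3-H3 is 1.03 Å long (0.68), O3-O9 is 1.96 Å long (0.36). At 50% of that stretch the path is not yet at its end: the energy there lies 76.5 kcal/mol above the minimum at the product end of the path. The step carries a -60.8 kcal/mol reaction energy between the minima at the two ends of the path, in electronic energy at B3LYP-D3(BJ)/def2-SVP in the gas phase.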